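What happens, bond by bond, when this sulfine meets this alkyne, and how high is the climb?

Good question, so let us take it slowly and begin at the reactant end of the path, with the two molecules as drawn: `C/[C:5](C1CCCC1)=[S+:6]\[O-:7].FC(F)(F)[C:8]#[CH:3]>>C[C@:5]1(C2CCCC2)[S:6][O:7][CH:3]=[C:8]1C(F)(F)F`. The step drawn here, read from left to right, is a 1,3-dipolar cycloaddition of a sulfine (a thiocarbonyl oxide) to an alkyne.

Look at the partners one at a time. In `C/[C:5](C1CCCC1)=[S+:6]\[O-:7]`, C5 carries a methyl group and a cyclopentyl ring and is double-bonded to S6. S6 bears a formal positive charge and is joined to O7, which bears a formal negative charge. That gives a chain of three atoms, C5, S6 and O7, with a carbon at one end and an oxygen at the other. In `FC(F)(F)[C:8]#[CH:3]`, C8 and C3 share a triple bond. C8 carries the trifluoromethyl group and C3 carries a hydrogen.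

Now compare the drawing of the product, `C[C@:5]1(C2CCCC2)[S:6][O:7][CH:3]=[C:8]1C(F)(F)F`. Its ring holds five atoms: C5, S6, O7, C3 and C8. C5 keeps its methyl group and its cyclopentyl ring, and its other two neighbours are S6 and C8. O7 is bonded to S6 and C3. Reading the two sides against each other, two bonds form, C5-C8 and O7-C3. C5-S6 drops to a single bond, and C8-C3 is a double bond in the drawn product.

That leaves some open questions. Where on the path does the transition state lie? How high is it? And do the two new bonds change together or one after the other?

A word on the numbers we will use: energies are given in electronic energy at B3LYP-D3(BJ)/def2-SVP in the gas phase, unless something else is named, and a barrier is counted from the complex of the two partners. Likewise, charges are IAO charges and bond orders are Wiberg bond orders in the IAO basis.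

Keep your eye on two pairs of atoms, C5 with C8 and O7 with C3. The transition state lies at 37% of the stretch of the path in which the bonds change. At that saddle point, at 37% of the stretch of the path in which the bonds change the electronic energy at B3LYP-D3(BJ)/def2-SVP in the gas phase is 16.7 kcal/mol above the complex of the two partners, with C5-C8 at 2.41 Å (bond order 0.25), O7-C3 at 2.00 Å (0.37). Judged by how far the bond changes have come, the transition state is early.

Now for the height of that saddle point. The climb comes out as a barrier of 16.7 kcal/mol in electronic energy above the complex of the two partners at B3LYP-D3(BJ)/def2-SVP in the gas phase. Beside it stands a barrier of 23.9 kcal/mol in electronic energy above the complex of the two partners at ωB97M-V/def2-TZVP//B3LYP-D3(BJ)/def2-SVP in the gas phase.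

What about the two new bonds, do they change together or one after the other? C5-C8 is half changed at 54% of the stretch of the path in which the bonds change, and O7-C3 is half changed at 49% of that stretch.

Now look at the same two pairs of atoms once more, at a second point of the path. Next, at 74% of the stretch of the path in which the bonds change the electronic energy at B3LYP-D3(BJ)/def2-SVP in the gas phase is 14.0 kcal/mol below the complex of the two partners, with C5-C8 at 2.01 Å (bond order 0.76), O7-C3 at 1.49 Å (0.96). The point at 74% of that stretch is not the path's end: its energy stands 47.3 kcal/mol above the minimum at the product end of the path. For the step from end to end, the calculation gives a -61.3 kcal/mol reaction energy in electronic energy between the minima at the two ends of the path at B3LYP-D3(BJ)/def2-SVP in the gas phase. A basis as small as def2-SVP describes oxidised sulfur poorly. On the same geometries the more reliable ωB97M-V/def2-TZVP gives this step a reaction energy of -52.5 kcal/mol.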